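Let us put the step on the board and stand back from it for a moment: `CC(C)/[C:8](C)=[S+:2]/[O-:1].FC(F)(F)[C:5]#[CH:9]>>CC(C)[C@:8]1(C)[S:2][O:1][CH:9]=[C:5]1C(F)(F)F`.

The forecaster thought first of C8, S2 and O1 as a three-atom dipole closing onto C5 and C9 in one transition state. The step drawn here, read from left to right, is a 1,3-dipolar cycloaddition of a sulfine (a thiocarbonyl oxide) to an alkyne. Partner A is `C/[C:8](=[S+:2]\[O-:1])C(C)C`, which bears O1, S2 and C8, and partner B is `[CH:9]#[C:5]C(F)(F)F`, which bears C5 and C9.

Before any number, we read what the drawing gives us. C8 carries a methyl group and an isopropyl group. C5 carries the trifluoromethyl group, and C9 is the terminal carbon with its hydrogen. C8-C5 and O1-C9 are the two new bonds, and they close a ring of five atoms in which sulfur and oxygen stand side by side. C8-S2 drops to a single bond, and the triple bond C5-C9 drops to a double bond.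

Now we follow the forecaster from those groups to its guesses. The forecaster reasoned that the trifluoromethyl group would pull electron density toward C5 and leave C9 as the more electrophilic end of the alkyne. The oxygen O1 should then engage C9 most closely. The forecaster reasoned that C8-C5 should stay long at the saddle point, with a tertiary carbon at one end and the trifluoromethyl group at the other. For the height of the barrier, the forecaster argued that bringing two molecules together should add an entropic cost on top of the electronic barrier. The forecaster judged that loss of the triple bond and formation of the ring should make the step exergonic. The forecaster concluded that the transition state should be central in bond-forming progress.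

Now we turn to the calculation, and we begin with the saddle point itself. It has a single imaginary frequency of 414i cm-1, and the path has a single stage. We look at how that motion is shared out. Of the stretching of the two forming bonds in the imaginary mode, C8-C5 makes up 39%, and of the stretching of the two forming bonds in the imaginary mode, O1-C9 makes up 61%.

Next we take the two contacts one at a time. The optimised structure has C8-C5 measuring 2.43 Å at the transition state. The forecast of 2.45 Å for C8-C5 is 0.02 Å longer than the calculated value and counts as a hit. Across the ring, the oxygen end has O1-C9 measuring 1.97 Å. For this contact, the forecast of 2.05 Å for O1-C9 is 0.08 Å longer than the calculated value and counts as a hit. To have the finished ring on the board as well, we write down C8-C5 measuring 1.53 Å at the product end of the path and O1-C9 measuring 1.34 Å.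

Distances alone leave us wanting a second measure of each bond. For what comes next, by bond order is meant the Wiberg bond order in the IAO basis, by charge the IAO charge, at B3LYP-D3(BJ)/def2-SVP. At the saddle point we find a bond order of 0.25 for C8-C5 at the transition state and a bond order of 0.39 for O1-C9. The other three bonds on our list stand at a bond order of 1.36 for C8-S2, a bond order of 2.44 for C5-C9 and a bond order of 1.11 for S2-O1. Now we can ask how far each new bond has come. C8-C5 has covered 25% of the way to its product bond order, and O1-C9 has covered 33% of the way to its product bond order. The two forming bonds have made 29% of their change in bond order on average, and the calculation puts beside this a synchronicity of 0.87 at the transition state. On where the saddle point sits along the path, the blind forecast that the transition state would be central does not hold: the saddle point is early.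

Let us also write the frontier orbitals of the two molecules on the board. The calculation sets the HOMO of partner A at -6.3 eV at B3LYP-D3(BJ)/def2-SVP beside the LUMO of partner A at -1.7 eV at B3LYP-D3(BJ)/def2-SVP. Opposite these stand the HOMO of partner B at -8.9 eV at B3LYP-D3(BJ)/def2-SVP and the LUMO of partner B at -0.3 eV at B3LYP-D3(BJ)/def2-SVP. The gap from the HOMO of partner A to the LUMO of partner B at B3LYP-D3(BJ)/def2-SVP, 6.0 eV, is smaller than the gap from the HOMO of partner B to the LUMO of partner A at B3LYP-D3(BJ)/def2-SVP, 7.2 eV.

That leaves the height of the climb, the final question on our board. Unless something else is named, an energy here is a free energy (low modes after Grimme, 1 M) at ωB97M-V/def2-TZVP on geometries from B3LYP-D3(BJ)/def2-SVP in the gas phase, and a barrier is counted from the separated molecules. In the calculation, keeping the structures of the saddle point and of the minima on both sides as B3LYP-D3(BJ)/def2-SVP gave them, the barrier in free energy (low modes after Grimme, 1 M) above the separated molecules in the gas phase is 21.5 kcal/mol at B3LYP-D3(BJ)/def2-SVP, 21.3 kcal/mol at B3LYP-D3(BJ)/6-31G(d), 31.9 kcal/mol at B3LYP-D3(BJ)/def2-TZVP, 26.5 kcal/mol at ωB97X-D/def2-SVP and 32.7 kcal/mol at ωB97M-V/def2-TZVP. The blind forecast of 27.0 kcal/mol for the barrier in free energy (low modes after Grimme, 1 M) above the separated molecules at ωB97M-V/def2-TZVP//B3LYP-D3(BJ)/def2-SVP in the gas phase lies 5.7 kcal/mol under the calculated value.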